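`C#C[C:4]#[C:2][C@H:7]1CO1`

I start with the bonds. C2-H7 forms. C7-H7 breaks. That is one hydrogen going from one carbon to the carbon next door. I write it out to see it whole: `C#C[C:4]#[C:2][C@H:7]1CO1>>[CH+]=C=[C-:4]/[CH:2]=[C:7]1/CO1`.

In the reactant `C#C[C:4]#[C:2][C@H:7]1CO1`, C7 is an epoxide carbon. It carries H7 and is joined to C2. C2 is joined to C4 by a triple bond, and a terminal alkyne follows behind C4. In the product `[CH+]=C=[C-:4]/[CH:2]=[C:7]1/CO1`, the former H7 stands on C2. C4-C2 drops to a single bond. C2-C7 rises to a double bond. As drawn, the terminal alkyne drops to a double bond, and the bond that joins it to C4 rises to a double bond. The drawn product puts a negative formal charge on C4 and a positive one on the terminal carbon. The three-membered ring with oxygen is kept as drawn.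

Now the saddle point. H7, C2 and C7 form a ring of three atoms there. C4 stands outside that ring, and so does the changing bond C4-C2.

The structures of the saddle point and of the minima on both sides were optimised at B3LYP-D3(BJ)/def2-SVP. The other levels are single points on those structures.

What do I want to know? How high is the barrier for this hydrogen shift? What does each of the other levels give for it? What does the dispersion term do to it?

A convention comes before any energy: energies are given in electronic energy at B3LYP-D3(BJ)/def2-SVP in the gas phase, unless something else is named, and a barrier is counted from the minimum at the reactant end of the path.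

I take the barriers now, level by level: keeping the structures of the saddle point and of the minima on both sides as B3LYP-D3(BJ)/def2-SVP gave them, the barrier in electronic energy above the minimum at the reactant end of the path in the gas phase is 75.2 kcal/mol at B3LYP-D3(BJ)/def2-SVP, 75.3 kcal/mol at B3LYP/def2-SVP and 81.6 kcal/mol at M06-2X/def2-TZVP.

I turn to the shifts against the level of the geometry. On the dispersion term, at B3LYP-D3(BJ)/def2-SVP, in electronic energy, the D3(BJ) dispersion term moves the barrier, counted from the minimum at the reactant end of the path, by 0.2 kcal/mol, which counts as about the same.

The remaining level comes next: in electronic energy in the gas phase, the change from B3LYP-D3(BJ)/def2-SVP to M06-2X/def2-TZVP//B3LYP-D3(BJ)/def2-SVP raises the barrier, counted from the minimum at the reactant end of the path, by 6.4 kcal/mol.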